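Which bonds have to be made and broken on the way across `O=Cc1cc[n:7][c:5]([N:4]=[N+:3]=[N-:6])c1>>O=Cc1cc[n:7]2[n:6][n:3][n:4][c:5]2c1`?

The step drawn here, read from left to right, is an azide-tetrazole ring closure.

One bond has to be made: N7-N6 forms, and it joins the ring nitrogen of the reactant to the end nitrogen of the azide group. No bond has to be broken outright. Other bonds keep the same pair of atoms and change in order. C5-N4 gains double-bond character. N3-N4 and N3-N6, drawn as double bonds in the azide group, become bonds of the new aromatic ring.

Where do these atoms sit in the reactant? The reactant `[N-:6]=[N+:3]=[N:4][c:5]1cc(C=O)cc[n:7]1` is a pyridine ring with two groups on it. N7 is the ring nitrogen, and it bears no group. C5 is the ring carbon next to N7. The azide group is attached to C5 through N4, and the chain runs on from N4 to N3 and ends at N6. As drawn, N3 carries a formal positive charge and N6 a formal negative charge.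

What stands beside the reacting atoms? The azide group is the one group on C5. The other ring neighbour of C5 is a carbon that bears hydrogen, and the other ring neighbour of N7 is one as well. The formyl group stands on the ring carbon opposite N7, two ring bonds away from C5, so it sits next to neither N7 nor C5.

What ring does the new bond close? Once N6 is attached to N7, the atoms N7, N6, N3, N4 and C5 lie on one closed circuit. The product `O=Cc1cc[n:7]2[n:6][n:3][n:4][c:5]2c1` has a five-membered ring, made of four nitrogens and one carbon, fused to the six-membered ring of the reactant. The two rings share N7 and C5. The product as drawn has no formal charges.

What stays untouched? The formyl group keeps its place and its carbon-oxygen double bond on both sides of the arrow, and the ring carbons that bear hydrogen keep theirs.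

How far a bond has come means the share that it has made of its change in Wiberg bond order between the path's two ends; energies are electronic, at B3LYP-D3(BJ)/def2-SVP, in the gas phase, counted from the minimum at the reactant end of the path. 20.7 kcal/mol up to the saddle point, +0.4 kcal/mol from end to end of the path. The saddle point has N7-N6 at 1.98 Å (bond order 0.45).

36%: so far the forming bond has come at the saddle point; over 382 steps of the class, computed alike, the median is 36%, and the middle eight tenths run from 23% to 39%: this step lies inside that span. Of these steps the half with a reaction energy of +0.9 kcal/mol or under has its saddle points at a median of 25%, the other half at 38%: in this class the bonds have come less far at the saddle points of the steps with the lower reaction energies; this step is of the half with the lower reaction energies. Three classes, computed alike and ordered by their median reaction energies, each with that median and, behind it, the median of how far the bonds have come at its saddle points: a 1,3-dipolar cycloaddition of a nitrile ylide to an alkene, 166 steps: -61.9 kcal/mol, 23%; a six-electron ring closure of a dienylketene to a cyclohexa-2,4-dienone, 94 steps: -28.2 kcal/mol, 28%; this step's class, 382 steps: +0.9 kcal/mol, 36%. This step's reaction energy is better taken from ωB97M-V/def2-TZVP, which on the same geometries gives -5.1 kcal/mol. In electronic energy the step is therefore downhill, not uphill. At ωB97M-V/def2-TZVP the median reaction energy for this step's class would be about -5 kcal/mol in place of +0.9 kcal/mol, so over half of the steps counted for it are downhill, not uphill. At ωB97M-V/def2-TZVP the median reaction energy for the 1,3-dipolar cycloaddition of a nitrile ylide to an alkene would be about -70 kcal/mol in place of -61.9 kcal/mol.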